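Question: how high is the barrier of this step, and which number deserves that name?

The reaction as drawn is `Fc1ccc([C:9]#[N+:2][CH2-:8])cc1.C=[C:7]=[CH2:1]>>C=[C:7]1[C:9](c2ccc(F)cc2)=[N:2][CH2:8][CH2:1]1`. A fluorophenyl ring sits on C9, which is bonded to N2, the atom with the formal positive charge. C8 is a methylene end with the formal negative charge. On the other partner, C7 is the central carbon of the allene and C1 one of its methylene ends. Two bonds form, C9-C7 and C8-C1, while C7-C1 drops to a single bond and C9-N2 drops from a triple to a double bond. The product is a five-membered cyclic imine with an exocyclic methylene group.

As drawn, from left to right, this step is a 1,3-dipolar cycloaddition of a nitrile ylide to an alkene.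

The forecaster reasoned that the ylide was high in energy and already bent. It expected little further deformation on the way to the transition state, and it based its figure for the barrier on that. The forecaster argued that one allene pi bond and the weak ylide bonding would be given up for two carbon-carbon sigma bonds. It also expected driving force from turning a charge-separated dipole into a neutral imine.

For all that comes next, the level is ωB97M-V/def2-TZVP//B3LYP-D3(BJ)/def2-SVP in the gas phase, the energies are given in electronic energy and a barrier is counted from the separated molecules, unless something else is named. The calculation gives a 9.1 kcal/mol barrier at ωB97M-V/def2-TZVP//B3LYP-D3(BJ)/def2-SVP in the gas phase, in electronic energy, above the separated molecules. The blind forecast of 8.0 kcal/mol for the barrier in electronic energy above the separated molecules at ωB97M-V/def2-TZVP//B3LYP-D3(BJ)/def2-SVP in the gas phase was 1.1 kcal/mol too low, which counts as a hit.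

Now the kinds of energy, one at a time. Including zero-point energy, the step has a 10.4 kcal/mol barrier at ωB97M-V/def2-TZVP//B3LYP-D3(BJ)/def2-SVP in the gas phase, in electronic energy with zero-point energy, above the separated molecules. Enthalpy comes next, with a 9.8 kcal/mol barrier at ωB97M-V/def2-TZVP//B3LYP-D3(BJ)/def2-SVP in the gas phase, in enthalpy, above the separated molecules. The free energy brings a 21.4 kcal/mol barrier at ωB97M-V/def2-TZVP//B3LYP-D3(BJ)/def2-SVP in the gas phase, in free energy (harmonic, 1 atm), above the separated molecules. The treatment of low modes gives a 22.0 kcal/mol barrier at ωB97M-V/def2-TZVP//B3LYP-D3(BJ)/def2-SVP in the gas phase, in free energy (low modes after Grimme, 1 atm), above the separated molecules.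

The standard state of a free energy for dissolved species is the reference concentration, taken as molar, at which every species is counted. In that state the count comes to a 19.5 kcal/mol barrier at ωB97M-V/def2-TZVP//B3LYP-D3(BJ)/def2-SVP in the gas phase, in free energy (harmonic, 1 M), above the separated molecules. With the low modes treated as before, the figure is a 20.1 kcal/mol barrier at ωB97M-V/def2-TZVP//B3LYP-D3(BJ)/def2-SVP in the gas phase, in free energy (low modes after Grimme, 1 M), above the separated molecules.

The count can also start elsewhere, since the two partners form a complex at the reactant end of the path. From there the calculation finds a 12.6 kcal/mol barrier at ωB97M-V/def2-TZVP//B3LYP-D3(BJ)/def2-SVP in the gas phase, in electronic energy, above the complex of the two partners. The same zero in free energy yields a 16.2 kcal/mol barrier at ωB97M-V/def2-TZVP//B3LYP-D3(BJ)/def2-SVP in the gas phase, in free energy (harmonic, 1 atm), above the complex of the two partners.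

Last, where the step leads. The path ends with a -84.5 kcal/mol reaction energy at ωB97M-V/def2-TZVP//B3LYP-D3(BJ)/def2-SVP in the gas phase, in electronic energy, between the minima at the two ends of the path. The geometry method shows a -78.7 kcal/mol reaction energy at B3LYP-D3(BJ)/def2-SVP in the gas phase, in electronic energy, between the minima at the two ends of the path. The relaxed molecules show a -88.1 kcal/mol reaction energy at ωB97M-V/def2-TZVP//B3LYP-D3(BJ)/def2-SVP in the gas phase, in electronic energy, between the separate, relaxed molecules of the two sides. The blind forecast of -58.0 kcal/mol for the reaction energy in electronic energy between the separate, relaxed molecules of the two sides at ωB97M-V/def2-TZVP//B3LYP-D3(BJ)/def2-SVP in the gas phase was 30.1 kcal/mol too high.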